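When this four-membered ring closes, do its two new carbon-carbon bonds grow at the same pace, or does one of them go on alone? Here is the step as drawn: `O=[C:2]=[C:9](Cl)Cl.FC(F)[C:4]#[CH:3]>>O=[C:2]1[C:9](Cl)(Cl)[CH:3]=[C:4]1C(F)F`. The step drawn here, read from left to right, is a [2+2] cycloaddition of a ketene with an alkyne to a cyclobutenone. Partner A is `O=[C:2]=[C:9](Cl)Cl`, which bears C2 and C9, and partner B is `[CH:3]#[C:4]C(F)F`, which bears C3 and C4.

Start with what the drawing alone tells you. In partner A, C2 carries the oxygen and is double-bonded to C9, and C9 carries both chlorines. In partner B, C3 and C4 are joined by a triple bond; C3 carries one hydrogen and C4 carries the difluoromethyl group. Two bonds form, C2-C4 and C9-C3. When you draw the product, the carbon bearing the oxygen ends up attached to the carbon bearing the difluoromethyl group, and the carbon bearing the chlorines ends up attached to the carbon bearing the hydrogen. C9-C2 drops to a single bond, and C4-C3 goes from triple to double as drawn. Walk round the product and the ring holds C2, C9, C3 and C4, with the oxygen still on C2 and the chlorines still on C9.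

That leaves several things open before anyone commits material to this. Which bond is out in front at the top of the climb? Which partner hands electrons to the other? How high is the climb, and where does the step end up?

Take the top of the climb, the saddle point, which has a single imaginary frequency of 311i cm-1. There the calculation shows lengths of 2.90 Å for C9-C3 and 1.81 Å for C2-C4 at the transition state. For scale, compare C2-C4 at 1.50 Å at the product end of the path and C9-C3 at 1.51 Å. Bond orders are Wiberg bond orders in the IAO basis and charges are IAO charges, at B3LYP-D3(BJ)/def2-SVP. Read that way, the saddle point has C2-C4 with a bond order of 0.47 at the transition state and C9-C3 with a bond order of 0.12. At the transition state, C9-C3 is less advanced than C2-C4. Put as progress along each bond, C2-C4 has made 47% of its change in bond order at the transition state, and C9-C3 has made 12% of its change in bond order. Now look at the motion across the top: of the stretching of the two forming bonds in the imaginary mode, C2-C4 makes up 99%. The transition state is early, and the two forming bonds have made 30% of their change in bond order on average at the transition state. The two older links of the ring-to-be carry C9-C2 with a bond order of 1.45 and C4-C3 with a bond order of 2.40.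

Which way do the electrons run? On the orbitals, the gap from the HOMO of partner B to the LUMO of partner A at B3LYP-D3(BJ)/def2-SVP, 5.9 eV, is smaller than the gap from the HOMO of partner A to the LUMO of partner B at B3LYP-D3(BJ)/def2-SVP, 6.4 eV. In the calculated charges, partner A has taken up 0.20 e of charge at the transition state, and partner B has given up 0.20 e of charge at the transition state. The carbon bearing the oxygen goes from 0.41 e on C2 at the reactant end of the path to 0.31 e on C2 at the transition state.

Now the cost of getting there. Unless something else is named, barriers are counted from the complex of the two partners and given in electronic energy, in the gas phase, at M06-2X/def2-TZVP//B3LYP-D3(BJ)/def2-SVP. The calculation gives a barrier of 24.7 kcal/mol above the complex of the two partners, in electronic energy at M06-2X/def2-TZVP//B3LYP-D3(BJ)/def2-SVP in the gas phase. Past the top, the step ends with a reaction energy of -48.3 kcal/mol between the minima at the two ends of the path, in electronic energy at M06-2X/def2-TZVP//B3LYP-D3(BJ)/def2-SVP in the gas phase.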